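A: Take `C[Se@@:6](=[O:4])[CH2:7][CH2:9]c1ccoc1>>C[Se:6][OH:4].c1cc([CH:9]=[CH2:7])co1`. On the left, Se6 carries a methyl group, the doubly bonded O4 and the methylene carbon C7. C7 is joined to C9, and C9 carries H9 and a furan ring. On the right, Se6 keeps its methyl group and O4 carries the former H9, while C7 and C9 make up a vinyl group on the furan ring.

B: Which bonds change as drawn?

A: H9-O4 forms, H9-C9 breaks and C7-Se6 breaks. C9-C7 rises to a double bond, and Se6-O4 drops to a single bond. As drawn, from left to right, this step is a selenoxide syn elimination.

B: Where was the geometry found?

A: The saddle point and the minima on both sides were optimised at B3LYP-D3(BJ)/def2-SVP in the gas phase. Every other level is a single point on those geometries.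

B: Then two things are open. How high is the barrier at each level, and how far does each level stand from the geometry's own?

A: Unless something else is named, an energy here is an electronic energy at B3LYP-D3(BJ)/def2-SVP in the gas phase, and a barrier is counted from the reactant at its lowest located minimum. The step has to cross a 19.6 kcal/mol barrier in electronic energy above the reactant at its lowest located minimum at B3LYP-D3(BJ)/def2-SVP in the gas phase.

B: What about a different basis set, with the dispersion term left out?

A: The calculation has a 21.2 kcal/mol barrier in electronic energy above the reactant at its lowest located minimum at B3LYP/6-31G(d)//B3LYP-D3(BJ)/def2-SVP in the gas phase.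

B: And on that basis set with the dispersion term in place?

A: There the step shows a 22.1 kcal/mol barrier in electronic energy above the reactant at its lowest located minimum at B3LYP-D3(BJ)/6-31G(d)//B3LYP-D3(BJ)/def2-SVP in the gas phase.

B: Now a different functional, on the basis set of the geometry's own level?

A: Next comes a 24.2 kcal/mol barrier in electronic energy above the reactant at its lowest located minimum at ωB97X-D/def2-SVP//B3LYP-D3(BJ)/def2-SVP in the gas phase.

B: And that same functional on its other basis set?

A: That pairing yields a 26.4 kcal/mol barrier in electronic energy above the reactant at its lowest located minimum at ωB97X-D/def2-TZVP//B3LYP-D3(BJ)/def2-SVP in the gas phase.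

B: One level remains.

A: It brings a 26.3 kcal/mol barrier in electronic energy above the reactant at its lowest located minimum at ωB97M-V/def2-TZVP//B3LYP-D3(BJ)/def2-SVP in the gas phase.

B: Now the reaction energies. What do the two sides come to, in the same order of levels?

A: We start from a reaction energy in electronic energy between the separate, relaxed molecules of the two sides at B3LYP-D3(BJ)/def2-SVP in the gas phase that comes to 0.8 kcal/mol. Next stands a reaction energy in electronic energy between the separate, relaxed molecules of the two sides at B3LYP/6-31G(d)//B3LYP-D3(BJ)/def2-SVP in the gas phase that comes to -3.4 kcal/mol. After it comes a reaction energy in electronic energy between the separate, relaxed molecules of the two sides at B3LYP-D3(BJ)/6-31G(d)//B3LYP-D3(BJ)/def2-SVP in the gas phase that comes to 3.8 kcal/mol.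

B: And the remaining three?

A: The step has a reaction energy in electronic energy between the separate, relaxed molecules of the two sides at ωB97X-D/def2-SVP//B3LYP-D3(BJ)/def2-SVP in the gas phase that comes to 1.3 kcal/mol. Then there is a reaction energy in electronic energy between the separate, relaxed molecules of the two sides at ωB97X-D/def2-TZVP//B3LYP-D3(BJ)/def2-SVP in the gas phase that comes to 2.2 kcal/mol. The final entry is a reaction energy in electronic energy between the separate, relaxed molecules of the two sides at ωB97M-V/def2-TZVP//B3LYP-D3(BJ)/def2-SVP in the gas phase that comes to 1.2 kcal/mol.

B: Back to the barrier. What is the shift for each level against the geometry's own, taken in the same order?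

A: In electronic energy in the gas phase, the change from B3LYP-D3(BJ)/def2-SVP to B3LYP/6-31G(d)//B3LYP-D3(BJ)/def2-SVP raises the barrier, counted from the reactant at its lowest located minimum, by 1.6 kcal/mol.

B: And with the dispersion term on that basis set?

A: In electronic energy in the gas phase, the change from B3LYP-D3(BJ)/def2-SVP to B3LYP-D3(BJ)/6-31G(d)//B3LYP-D3(BJ)/def2-SVP raises the barrier, counted from the reactant at its lowest located minimum, by 2.5 kcal/mol.

B: The other functional, then, on each of its two basis sets?

A: In electronic energy in the gas phase, the change from B3LYP-D3(BJ)/def2-SVP to ωB97X-D/def2-SVP//B3LYP-D3(BJ)/def2-SVP raises the barrier, counted from the reactant at its lowest located minimum, by 4.6 kcal/mol. In electronic energy in the gas phase, the change from B3LYP-D3(BJ)/def2-SVP to ωB97X-D/def2-TZVP//B3LYP-D3(BJ)/def2-SVP raises the barrier, counted from the reactant at its lowest located minimum, by 6.8 kcal/mol.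

B: And the last level?

A: In electronic energy in the gas phase, the change from B3LYP-D3(BJ)/def2-SVP to ωB97M-V/def2-TZVP//B3LYP-D3(BJ)/def2-SVP raises the barrier, counted from the reactant at its lowest located minimum, by 6.7 kcal/mol.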